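I read the groups off the drawing: `CC(C)(C)[C@@H:6]1[C:4](C)=[CH:7][O:3]1>>CC(C)(C)/[CH:6]=[C:4](\C)[CH:7]=[O:3]`. C6 carries a tert-butyl group and one hydrogen. C4 carries a methyl group. C7 carries one hydrogen. O3 links C7 to C6. The reactant is a four-membered ring.

As drawn, from left to right, this step is a four-electron ring opening of a 2H-oxete.

I list the bond changes next. O3-C6 breaks. O3-C7 rises to a double bond. C4-C6 rises to a double bond. C7-C4 drops to a single bond. No new pair of atoms gets joined.

That leaves me with questions. How long is O3-C6 at the transition state? How far has each bond come there? Does charge collect on O3 or C6 as the ring opens? Where does the transition state lie on the path? How high is it, and where does the step end?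

I start with the breaking bond. The optimised ring has an O3-C6 distance of 1.48 Å at the reactant end of the path, and then the saddle point has an O3-C6 distance of 2.02 Å at the transition state.

I need the bond orders now. Charges are IAO charges and bond orders are Wiberg bond orders in the IAO basis, at B3LYP-D3(BJ)/def2-SVP. O3-C6 has made 50% of its change in bond order at the transition state. The other bonds show an O3-C7 bond order of 1.38, a C4-C6 bond order of 1.24 and a C7-C4 bond order of 1.48.

I check the charges on the two ends of the breaking bond. O3 goes from a charge of -0.39 e on O3 at the reactant end of the path to a charge of -0.45 e on O3 at the transition state. C6 goes from a charge of 0.11 e on C6 at the reactant end of the path to a charge of 0.10 e on C6 at the transition state.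

I place the saddle point. This is a central transition state, and the path runs in one stage.

Now the energies. Unless something else is named, an energy here is a free energy (low modes after Grimme, 1 M) at ωB97M-V/def2-TZVP on geometries from B3LYP-D3(BJ)/def2-SVP in the gas phase, and a barrier is counted from the minimum at the reactant end of the path. For the climb, the calculation gives a barrier of 26.8 kcal/mol in free energy (low modes after Grimme, 1 M) above the minimum at the reactant end of the path at ωB97M-V/def2-TZVP//B3LYP-D3(BJ)/def2-SVP in the gas phase. At the far end, with the open chain in hand, I arrive at a -19.6 kcal/mol reaction energy in free energy (low modes after Grimme, 1 M) between the minima at the two ends of the path at ωB97M-V/def2-TZVP//B3LYP-D3(BJ)/def2-SVP in the gas phase.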